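Two new bonds have to be made in `CC(C)/[CH:6]=[S+:1]/[O-:4].CS/[CH:8]=[CH:9]/C>>CS[C@H:8]1[O:4][S:1][C@@H:6](C(C)C)[C@@H:9]1C`: C6-C9 and O4-C8. The step drawn here, read from left to right, is a 1,3-dipolar cycloaddition of a sulfine (a thiocarbonyl oxide) to an alkene. This sulfine has two forms, and this step starts from the one with the larger group on carbon across from the oxygen; its barrier and reaction energy count from that form alone. For the bookkeeping, partner A is `CC(C)/[CH:6]=[S+:1]/[O-:4]`, which bears S1, O4 and C6, and partner B is `C/[CH:9]=[CH:8]/SC`, which bears C8 and C9. In the product, C8, O4, S1, C6 and C9 make up a five-membered ring. C6-S1 drops to a single bond, and C9-C8 drops to a single bond. C6 carries an isopropyl group, C9 a methyl group and C8 the methylthio group.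

Do the two new bonds come along at the same pace, or does one carbon pair up while the oxygen is still out of reach? The optimised transition state has 2.01 Å for C6-C9 and 2.59 Å for O4-C8 at the transition state. For comparison, the path finishes with a C6-C9 distance of 1.56 Å at the product end of the path and an O4-C8 distance of 1.41 Å. In what comes next, by bond order is meant the Wiberg bond order in the IAO basis, by charge the IAO charge, at B3LYP-D3(BJ)/def2-SVP. Back at the saddle point, the calculation finds a bond order of 0.52 for C6-C9 at the transition state and a bond order of 0.19 for O4-C8. C6-C9 has made 51% of its change in bond order, and O4-C8 has made 19% of its change in bond order. Along the path O4-C8 lags behind C6-C9. What of the two drawn double bonds, C6-S1 and C9-C8? They carry a bond order of 1.22 for C6-S1 at the transition state and a bond order of 1.40 for C9-C8.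

Does the path pause anywhere between the two ring closures? Along the path the bonds change in one stage. And where between the two ends does the saddle point stand? On average the two forming bonds stand at 35% of their change in bond order at the transition state, and the saddle point is early.

Which partner gives electrons on the way there? Partner B has given up 0.22 e of charge at the transition state. On the orbital side, the gap from the HOMO of partner A to the LUMO of partner B at B3LYP-D3(BJ)/def2-SVP, 6.8 eV, is larger than the gap from the HOMO of partner B to the LUMO of partner A at B3LYP-D3(BJ)/def2-SVP, 3.7 eV.

Energies come next: unless the sentence names something else, read every energy as electronic energy at ωB97M-V/def2-TZVP on geometries from B3LYP-D3(BJ)/def2-SVP in the gas phase and every barrier as measured from the separated molecules. What does it cost to bend each partner into shape? The electronic distortion energy of partner A at B3LYP-D3(BJ)/def2-SVP in the gas phase, 17.6 kcal/mol, is larger than that of partner B, 11.7 kcal/mol. Against that bill stands an electronic interaction energy of -29.2 kcal/mol between the two distorted partners at the transition state at B3LYP-D3(BJ)/def2-SVP in the gas phase.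

How high is the climb from the separated molecules? The calculation gives a 12.0 kcal/mol barrier in electronic energy above the separated molecules at ωB97M-V/def2-TZVP//B3LYP-D3(BJ)/def2-SVP in the gas phase. And where does the step end? The ring closes with a -36.7 kcal/mol reaction energy in electronic energy between the separate, relaxed molecules of the two sides at ωB97M-V/def2-TZVP//B3LYP-D3(BJ)/def2-SVP in the gas phase.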